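What happens to the ring in `CN(C)C(=O)[C@H:9]1O[CH2:4][CH:1]=[CH:6]1>>CN(C)C(=O)[c:9]1o[cH:4][cH:1][cH:6]1.[H][H]`, and how high is the barrier of this step?

The bond to make is H9-H4, and the bonds to break are H9-C9 and C4-H4.

As drawn, from left to right, this step is a loss of dihydrogen from a five-membered ring (a 1,4-elimination across the ring).

Let us start with the reactant. It is a dihydrofuran: a ring of one oxygen and four carbons, which reads C9, the ring oxygen, C4, C1, C6 and back to C9. The ring holds one carbon-carbon double bond, C6-C1. C9 and C4 are the two carbons bonded to the ring oxygen. C9 is a stereocentre, and it bears H9, the ring oxygen, C6 and a dimethylamide group, attached through its carbonyl carbon. C4 is a methylene carbon, and it bears H4, a second hydrogen, the ring oxygen and C1.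

Now read the four carbons as a chain, C9-C6-C1-C4. H9 stands on one end of that chain and H4 on the other, and the double bond lies in its middle. The two departing hydrogens are bonded to different carbons, and as drawn they share no bond in the reactant. In the same step, C9-C6 rises to a double bond, C1-C4 rises to a double bond, and C6-C1 drops to a single bond. As drawn, both carbon-oxygen bonds of the ring stay in place, and the ring keeps its five atoms.

The product ring is a furan with two carbon-carbon double bonds. C9 now bears the dimethylamide group and no hydrogen, and C4 bears one hydrogen. H9 and H4 leave as a molecule of hydrogen.

Gas phase, electronic energies, barriers from the reactant at its lowest located minimum; the geometries come from B3LYP-D3(BJ)/def2-SVP.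

From B3LYP-D3(BJ)/def2-SVP to B3LYP-D3(BJ)/def2-TZVP this step's barrier goes from 49.6 kcal/mol to 50.9 kcal/mol: by +1.3 kcal/mol.

That move has a median of +0.9 kcal/mol in its class (149 steps computed alike) and runs from +0.3 kcal/mol to +1.7 kcal/mol in eight of ten: this step lies inside that span.

What to allow for on a next step of this class computed alike: 0.8 kcal/mol around the barrier at B3LYP-D3(BJ)/def2-SVP with the class's median added, as in eight of ten or more of these steps.

Tried on this step: 50.5 kcal/mol expected, 50.9 kcal/mol found at B3LYP-D3(BJ)/def2-TZVP: off by 0.4 kcal/mol, inside the allowance.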